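`O=[N+]([O-])c1ccc([C:6]#[N+:8][CH2-:1])cc1.N#CC[C:3]#[CH:9]`

As drawn, both reactions start from the same partner, `O=[N+]([O-])c1ccc([C:6]#[N+:8][CH2-:1])cc1`, whose C6 carries a nitrophenyl ring and is joined through N8 to the methylene end C1. The second partner is an alkyne with hydrogen on C9 and the varied group on C3: a cyanomethyl group in `N#CC[C:3]#[CH:9]`, a 2-furyl group in `c1coc([C:3]#[CH:9])c1`. The two reactions are drawn as `O=[N+]([O-])c1ccc([C:6]#[N+:8][CH2-:1])cc1.N#CC[C:3]#[CH:9]>>N#CC[C:3]1=[CH:9][CH2:1][N:8]=[C:6]1c1ccc([N+](=O)[O-])cc1` and `O=[N+]([O-])c1ccc([C:6]#[N+:8][CH2-:1])cc1.c1coc([C:3]#[CH:9])c1>>O=[N+]([O-])c1ccc([C:6]2=[N:8][CH2:1][CH:9]=[C:3]2c2ccco2)cc1`. In both, the new bonds are C6-C3 and C1-C9. The change thus sits directly on an atom that gains a bond. In the 2-furyl member the ring is attached straight to the triple bond, and in the cyanomethyl member a methylene stands between C3 and the cyano group.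

From these structures the forecaster reasoned that the furan ring would be in conjugation with the triple bond. It reasoned that the ring would delocalize the character developing on C3. The forecaster thought that the methylene would insulate the cyano group from the triple bond. It judged that this group would help through induction alone. It concluded that conjugation would outweigh that help, and it expected the 2-furyl member to have the lower barrier. It guessed a definite size for the gap as well.

Energies are given in electronic energy at ωB97M-V/def2-TZVP//B3LYP-D3(BJ)/def2-SVP in the gas phase and a barrier is counted from the separated molecules, unless something else is named. The blind forecast that the 2-furyl member would have the lower barrier does not hold: the barrier in electronic energy above the separated molecules at ωB97M-V/def2-TZVP//B3LYP-D3(BJ)/def2-SVP in the gas phase for the 2-furyl member, 6.2 kcal/mol, is higher than that for the cyanomethyl member, 4.7 kcal/mol. On the size of the gap, the blind forecast of 2.0 kcal/mol for the gap by which the 2-furyl member would lie below the other, both barriers taken in electronic energy above the separated molecules at ωB97M-V/def2-TZVP//B3LYP-D3(BJ)/def2-SVP in the gas phase, came out 3.5 kcal/mol too large. Stated from one member to the other, the barrier in electronic energy above the separated molecules at ωB97M-V/def2-TZVP//B3LYP-D3(BJ)/def2-SVP in the gas phase of the 2-furyl member lies 1.5 kcal/mol above that of the cyanomethyl member.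

Each transition state can now be taken bond by bond. By bond order is meant the Wiberg bond order in the IAO basis, by charge the IAO charge, at B3LYP-D3(BJ)/def2-SVP. The varied group stands on C3, and the bond ending there is C6-C3. For this bond, C6-C3 at the transition state of the cyanomethyl member, 2.45 Å, is shorter than that bond at the transition state of the 2-furyl member, 2.52 Å. The next bond to ask about is C1-C9, at the end of the alkyne that carries hydrogen. Here C1-C9 at the transition state of the cyanomethyl member, 2.45 Å, is longer than that bond at the transition state of the 2-furyl member, 2.40 Å. C6-C3 at the transition state of the cyanomethyl member, 2.45 Å, and C1-C9, 2.45 Å, are about the same, and C1-C9 and C6-C3 are about equally far along at the transition state of the cyanomethyl member. In the other member, C1-C9 at the transition state of the 2-furyl member, 2.40 Å, is shorter than C6-C3, 2.52 Å. The transition state is early in both members.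

Charge comes next, at C6, the atom that meets C3. The charge on C6 at the transition state of the cyanomethyl member, 0.05 e, is more negative than that at the transition state of the 2-furyl member, 0.11 e. On the alkyne carbons, the two members are about the same in the charge on C3 and the charge on C9, all at the transition state. The step ends in the ring of `N#CCC1=CCN=C1c1ccc([N+](=O)[O-])cc1` in one member and of `O=[N+]([O-])c1ccc(C2=NCC=C2c2ccco2)cc1` in the other. For the whole step, the reaction energy in electronic energy between the separate, relaxed molecules of the two sides at ωB97M-V/def2-TZVP//B3LYP-D3(BJ)/def2-SVP in the gas phase for the cyanomethyl member, -98.4 kcal/mol, and that for the 2-furyl member, -97.9 kcal/mol, are about the same. The barrier in electronic energy above the separated molecules at B3LYP-D3(BJ)/def2-SVP in the gas phase for the cyanomethyl member, 1.9 kcal/mol, and that for the 2-furyl member, 2.1 kcal/mol, are about the same.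

Does the barrier go along with a bond length at the transition state?

In this pair the lower barrier in electronic energy above the separated molecules at ωB97M-V/def2-TZVP//B3LYP-D3(BJ)/def2-SVP in the gas phase goes with the shorter C6-C3 distance at the transition state.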